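How high is the barrier of the step `C[C:8]1=[C:4](C2CCCC2)[CH2:1]S[CH2:6]1>>C[c:8]1[c:4](C2CCCC2)[cH:1]s[cH:6]1.[H][H]` at six levels of theory, and how far does each value lie from the one at the level of the geometry?

The bond H1-H6 has to form, and the bonds H1-C1 and C6-H6 have to break. H1 is bonded to C1 and H6 to C6, and both of these carbons are bonded to the sulfur atom, one on each side of it. The ring of the reactant is five-membered: sulfur, C1, C4, C8 and C6. C4 carries the cyclopentyl group, C8 carries the methyl group, and the C4-C8 bond is drawn double. The drawn bonding of the ring changes in the same step: C1-C4 and C8-C6 gain double-bond character, and C4-C8 drops to a single bond. The ring of the product is also five-membered and carries both groups, and C1 and C6 each keep one hydrogen. As drawn, from left to right, this step is a loss of dihydrogen from a five-membered ring (a 1,4-elimination across the ring).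

The saddle point of this step and the minima on both sides were optimised at B3LYP-D3(BJ)/def2-SVP, and every other level is a single point on those geometries. How high is the barrier at the level of the geometry? What do the single points give for this same saddle point? What reaction energy goes with each level, and how far does each single-point barrier lie from the first value? Energies are given in electronic energy at B3LYP-D3(BJ)/def2-SVP in the gas phase and a barrier is counted from the reactant at its lowest located minimum, unless something else is named.

For the optimised saddle point itself, the calculation finds a 60.3 kcal/mol barrier at B3LYP-D3(BJ)/def2-SVP in the gas phase, in electronic energy, above the reactant at its lowest located minimum. Of the single points, the first yields a 66.6 kcal/mol barrier at B3LYP/6-31G(d)//B3LYP-D3(BJ)/def2-SVP in the gas phase, in electronic energy, above the reactant at its lowest located minimum. The second comes out with a 60.4 kcal/mol barrier at B3LYP-D3(BJ)/def2-TZVP//B3LYP-D3(BJ)/def2-SVP in the gas phase, in electronic energy, above the reactant at its lowest located minimum. The third brings a 66.1 kcal/mol barrier at M06-2X/6-311+G(d,p)//B3LYP-D3(BJ)/def2-SVP in the gas phase, in electronic energy, above the reactant at its lowest located minimum. The fourth returns a 64.8 kcal/mol barrier at M06-2X/def2-TZVP//B3LYP-D3(BJ)/def2-SVP in the gas phase, in electronic energy, above the reactant at its lowest located minimum. The fifth single point closes the series with a 63.6 kcal/mol barrier at ωB97M-V/def2-TZVP//B3LYP-D3(BJ)/def2-SVP in the gas phase, in electronic energy, above the reactant at its lowest located minimum.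

Now the reaction energy, with the levels in the same order. For the optimised minima the calculation arrives at a 15.9 kcal/mol reaction energy at B3LYP-D3(BJ)/def2-SVP in the gas phase, in electronic energy, between the separate, relaxed molecules of the two sides. The first single point supplies an 18.0 kcal/mol reaction energy at B3LYP/6-31G(d)//B3LYP-D3(BJ)/def2-SVP in the gas phase, in electronic energy, between the separate, relaxed molecules of the two sides. The second supplies a 13.5 kcal/mol reaction energy at B3LYP-D3(BJ)/def2-TZVP//B3LYP-D3(BJ)/def2-SVP in the gas phase, in electronic energy, between the separate, relaxed molecules of the two sides. From the third comes a 17.1 kcal/mol reaction energy at M06-2X/6-311+G(d,p)//B3LYP-D3(BJ)/def2-SVP in the gas phase, in electronic energy, between the separate, relaxed molecules of the two sides. The fourth yields a 14.5 kcal/mol reaction energy at M06-2X/def2-TZVP//B3LYP-D3(BJ)/def2-SVP in the gas phase, in electronic energy, between the separate, relaxed molecules of the two sides. The fifth ends the series with a 16.3 kcal/mol reaction energy at ωB97M-V/def2-TZVP//B3LYP-D3(BJ)/def2-SVP in the gas phase, in electronic energy, between the separate, relaxed molecules of the two sides.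

How far, then, does each single-point barrier lie from the value of the optimised saddle point? For the first single point, with B3LYP-D3(BJ)/def2-SVP as the reference, B3LYP/6-31G(d)//B3LYP-D3(BJ)/def2-SVP gives a barrier, counted from the reactant at its lowest located minimum, that is 6.3 kcal/mol higher, in electronic energy in the gas phase. For the second, with B3LYP-D3(BJ)/def2-SVP as the reference, B3LYP-D3(BJ)/def2-TZVP//B3LYP-D3(BJ)/def2-SVP moves the barrier, counted from the reactant at its lowest located minimum, by no more than 0.1 kcal/mol, in electronic energy in the gas phase: the two values count as about the same. Turning to the third, with B3LYP-D3(BJ)/def2-SVP as the reference, M06-2X/6-311+G(d,p)//B3LYP-D3(BJ)/def2-SVP gives a barrier, counted from the reactant at its lowest located minimum, that is 5.8 kcal/mol higher, in electronic energy in the gas phase. For the fourth, with B3LYP-D3(BJ)/def2-SVP as the reference, M06-2X/def2-TZVP//B3LYP-D3(BJ)/def2-SVP gives a barrier, counted from the reactant at its lowest located minimum, that is 4.5 kcal/mol higher, in electronic energy in the gas phase. And for the fifth, with B3LYP-D3(BJ)/def2-SVP as the reference, ωB97M-V/def2-TZVP//B3LYP-D3(BJ)/def2-SVP gives a barrier, counted from the reactant at its lowest located minimum, that is 3.3 kcal/mol higher, in electronic energy in the gas phase.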